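`COC(OC)[C:7](=[O:4])[C:1]1=[C:9]([CH3:6])CCC1`

Take a look at the drawing with me. What sits around the reacting atoms? The carbonyl carbon C7 carries O4 and a carbon bearing two methoxy groups, and it is joined to C1. C1 is double-bonded to C9, and C9 bears the methyl carbon C6, which holds H6. The ring in the reactant has five members, all carbon.

Here is the step as drawn: `COC(OC)[C:7](=[O:4])[C:1]1=[C:9]([CH3:6])CCC1>>COC(OC)/[C:7]([OH:4])=[C:1]1\CCC[C:9]1=[CH2:6]`.

What must change? The H6-C6 bond breaks and the H6-O4 bond forms. The C7-O4 bond drops to a single bond and C1-C7 rises to a double bond. C9-C1 drops to a single bond and C6-C9 rises to a double bond.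

As drawn, from left to right, this step is a [1,5] sigmatropic shift of hydrogen from a methyl group, cis to the carbonyl group, to the oxygen of an enone or enal, giving a dienol.

What would you guess from the structures alone? The forecaster mistook the methyl, which is allylic, for an unactivated one, and reasoned that a strong carbon-hydrogen bond on it must be broken and that the hydrogen must travel a long path. It thought the oxygen end should make the transfer less costly than an all-carbon shift. The forecaster judged that trading a carbonyl for an enol should cost energy and that trading a ring alkene for a terminal methylene should cost energy too. It expected the conjugation of the dienol to pay part of that back. The forecaster concluded that the step should end uphill.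

So how high is the climb? The setting, unless another is named: electronic energy, ωB97M-V/def2-TZVP//B3LYP-D3(BJ)/def2-SVP, the gas phase, with a barrier measured from the reactant at its lowest located minimum. The calculation finds a barrier that comes to 32.8 kcal/mol in electronic energy above the reactant at its lowest located minimum at ωB97M-V/def2-TZVP//B3LYP-D3(BJ)/def2-SVP in the gas phase. As for the height of the climb, the blind forecast of 33.0 kcal/mol for the barrier in electronic energy above the reactant at its lowest located minimum at ωB97M-V/def2-TZVP//B3LYP-D3(BJ)/def2-SVP in the gas phase turned out 0.2 kcal/mol too high, which counts as a hit.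

Now keep the saddle point and change the kind of energy. The first correction brings a barrier that comes to 30.2 kcal/mol in electronic energy with zero-point energy above the reactant at its lowest located minimum at ωB97M-V/def2-TZVP//B3LYP-D3(BJ)/def2-SVP in the gas phase. Next comes a barrier that comes to 29.4 kcal/mol in enthalpy above the reactant at its lowest located minimum at ωB97M-V/def2-TZVP//B3LYP-D3(BJ)/def2-SVP in the gas phase. What is the free energy of activation? It is the height that fixes the rate of crossing at a given temperature. The harmonic treatment has a barrier that comes to 31.4 kcal/mol in free energy (harmonic, 1 atm) above the reactant at its lowest located minimum at ωB97M-V/def2-TZVP//B3LYP-D3(BJ)/def2-SVP in the gas phase. Grimme's treatment of the low modes leaves a barrier that comes to 31.1 kcal/mol in free energy (low modes after Grimme, 1 atm) above the reactant at its lowest located minimum at ωB97M-V/def2-TZVP//B3LYP-D3(BJ)/def2-SVP in the gas phase. Change the standard state and the harmonic figure becomes a barrier that comes to 31.4 kcal/mol in free energy (harmonic, 1 M) above the reactant at its lowest located minimum at ωB97M-V/def2-TZVP//B3LYP-D3(BJ)/def2-SVP in the gas phase. The low-mode figure on that standard state stands at a barrier that comes to 31.1 kcal/mol in free energy (low modes after Grimme, 1 M) above the reactant at its lowest located minimum at ωB97M-V/def2-TZVP//B3LYP-D3(BJ)/def2-SVP in the gas phase.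

And the level of theory? On the geometries optimised at B3LYP-D3(BJ)/def2-SVP, the saddle point's and those of the minima on both sides, the barrier in electronic energy above the reactant at its lowest located minimum in the gas phase comes to 30.2 kcal/mol at B3LYP-D3(BJ)/def2-SVP, 29.2 kcal/mol at PBE0-D3(BJ)/def2-TZVP, 33.5 kcal/mol at ωB97X-D/6-311+G(d,p), 33.3 kcal/mol at ωB97X-D/def2-TZVP and 32.8 kcal/mol at ωB97M-V/def2-TZVP. Set against the level of the geometries, from B3LYP-D3(BJ)/def2-SVP to ωB97X-D/def2-TZVP//B3LYP-D3(BJ)/def2-SVP the barrier, counted from the reactant at its lowest located minimum, rises by 3.1 kcal/mol; both barriers are in electronic energy in the gas phase. With the other basis set, from B3LYP-D3(BJ)/def2-SVP to ωB97X-D/6-311+G(d,p)//B3LYP-D3(BJ)/def2-SVP the barrier, counted from the reactant at its lowest located minimum, rises by 3.3 kcal/mol; both barriers are in electronic energy in the gas phase.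

Where does the step lead? The path ends with a 12.1 kcal/mol reaction energy in electronic energy between the minima at the two ends of the path at ωB97M-V/def2-TZVP//B3LYP-D3(BJ)/def2-SVP in the gas phase. The level of the geometries has a 13.1 kcal/mol reaction energy in electronic energy between the minima at the two ends of the path at B3LYP-D3(BJ)/def2-SVP in the gas phase. The remaining figure is an 11.2 kcal/mol reaction energy in electronic energy between the reactant and the product, each at its lowest located minimum at ωB97M-V/def2-TZVP//B3LYP-D3(BJ)/def2-SVP in the gas phase. The blind forecast of 12.0 kcal/mol for the reaction energy in electronic energy between the reactant and the product, each at its lowest located minimum at ωB97M-V/def2-TZVP//B3LYP-D3(BJ)/def2-SVP in the gas phase turned out 0.8 kcal/mol too high, which counts as a hit.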